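Both reactions start from the same molecule, `Fc1ccc([C:8]#[N+:4][CH2-:9])cc1`: a fluorophenyl ring on C8, C8 triply bonded to N4, and N4 bonded to the methylene end C9, which carries the formal negative charge while N4 carries the positive one. Both bring it to a terminal alkyne, and both close the same kind of ring. For the isopropyl member the drawing is `Fc1ccc([C:8]#[N+:4][CH2-:9])cc1.CC(C)[C:5]#[CH:6]>>CC(C)[C:5]1=[CH:6][C:8](c2ccc(F)cc2)=[N:4][CH2:9]1`. C8-C6 forms and C9-C5 forms: C6 is the alkyne carbon that bears hydrogen, and C5 is the one that bears the group. The drawn product holds a five-membered ring.

What differs is one group. The isopropyl member has an isopropyl group on C5, and the dimethoxyboryl member has a dimethoxyboryl group there, as in `COB(OC)[C:5]#[CH:6]`. C5 gains a bond in this step: the change sits on a reacting atom itself, with C6 next to it.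

A sceptic wants three things settled. What happens to the barrier? Does the new bond at C5 come as far at the transition state in both members? And does the bond at the other alkyne carbon take any notice?

The barrier comes first, and its terms need stating. What follows is electronic energy at ωB97M-V/def2-TZVP on geometries from B3LYP-D3(BJ)/def2-SVP in the gas phase, with each barrier counted from the separated molecules, wherever nothing else is named. For this pair of alkynes, going from the isopropyl member to the dimethoxyboryl member lowers the barrier in electronic energy above the separated molecules at ωB97M-V/def2-TZVP//B3LYP-D3(BJ)/def2-SVP in the gas phase by 6.6 kcal/mol, from 10.0 kcal/mol to 3.4 kcal/mol.

A barrier alone leaves open how the atoms stand at the top, and the bonds have to be asked about one at a time. Bond orders are Wiberg bond orders in the IAO basis, at B3LYP-D3(BJ)/def2-SVP. The group stands on C5. The bond to ask about next is C9-C5, the one that ends on that carbon. How far has it come in each member? The share of its change in bond order that C9-C5 has made at the transition state of the isopropyl member, 20%, is larger than that at the transition state of the dimethoxyboryl member, 12%.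

What of C8-C6, at the other end of the alkyne, and of the mean over the two new bonds? The two members are about the same in the mean share of their change in bond order that the two forming bonds have made and the share of its change in bond order that C8-C6 has made, all at the transition state. Within the isopropyl member, how do the two forming bonds stand against each other? At the transition state of the isopropyl member, C9-C5 and C8-C6 are about equally far along. How evenly do they change in each member? The synchronicity at the transition state of the dimethoxyboryl member, 0.72, is smaller than that at the transition state of the isopropyl member, 0.97.

Where do these saddle points sit on the path? The transition state is early in both members. And where does the step end, once the ring is closed? The reaction energy in electronic energy between the separate, relaxed molecules of the two sides at ωB97M-V/def2-TZVP//B3LYP-D3(BJ)/def2-SVP in the gas phase for the dimethoxyboryl member, -91.5 kcal/mol, is higher than that for the isopropyl member, -96.1 kcal/mol.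

One check is left, on the barriers again, this time from the method that supplied the geometries. The barrier in electronic energy above the separated molecules at B3LYP-D3(BJ)/def2-SVP in the gas phase for the dimethoxyboryl member, -0.4 kcal/mol, is lower than that for the isopropyl member, 7.2 kcal/mol.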